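`C[C:8]1=[C:6](CC#N)[C@H:7]2CC[C@@H:3]1[C:2]2=[O:4]`

Start with the groups around the carbonyl carbon C2 in the reaction as you see it drawn: `C[C:8]1=[C:6](CC#N)[C@H:7]2CC[C@@H:3]1[C:2]2=[O:4]>>C[C:8]1=[CH:3]CC[CH:7]=[C:6]1CC#N.[C-:2]#[O+:4]`. As drawn, from left to right, this step is a cheletropic loss of carbon monoxide from a cyclic ketone to a diene. What is bonded to C2 on the left? It carries O4 as its carbonyl oxygen and has two ring neighbours, C3 and C7, each of which bears one hydrogen and a methylene group of the two-carbon bridge. Next to those two carbons stands the double bond C6-C8: C3 is joined to C8, which bears a methyl group, and C7 is joined to C6, which bears a cyanomethyl group. The reactant is a bicyclic ketone in which C2 alone bridges C3 and C7. What stands on the right? You find two molecules: carbon monoxide and a six-membered ring with two carbon-carbon double bonds, its methyl and cyanomethyl groups on neighbouring carbons. Which bonds are gone? C7-C2 and C3-C2 break, and C2 leaves with O4. Does any pair of atoms gain a bond it lacked? None does. Among the ring carbons, C7-C6 rises to a double bond, C8-C3 rises to a double bond, and C6-C8 drops to a single bond. C2-O4, double in the ketone, is drawn as a triple bond in carbon monoxide, with a formal negative charge on C2 and a formal positive charge on O4. The geometries come from B3LYP-D3(BJ)/def2-SVP and stay the same at both levels; electronic energies in the gas phase are used throughout; by reaction energy is meant the difference between the separate, relaxed molecules of the two sides. This step's reaction energy is 12.2 kcal/mol at B3LYP-D3(BJ)/def2-SVP and 8.8 kcal/mol at ωB97M-V/def2-TZVP; the shift is -3.4 kcal/mol. Over 454 counted steps of this class, the median shift is -4.6 kcal/mol, with eight of ten between -6.5 kcal/mol and -3.4 kcal/mol; this step, one of those counted, lies at the upper end of that span. On a further step of the class, take 4.6 kcal/mol off the value at B3LYP-D3(BJ)/def2-SVP, and the result estimates its reaction energy at ωB97M-V/def2-TZVP, give or take 1.9 kcal/mol (how far the span above reaches from its median); the margin is on the shift between the two levels alone, not on how accurate either level is. For this step the rule yields 12.2 kcal/mol less 4.6 kcal/mol, that is 7.6 kcal/mol, where ωB97M-V/def2-TZVP gives 8.8 kcal/mol, a gap of 1.2 kcal/mol, inside the margin.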